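Seeing `C=C1C[O:5][C:8](=O)[O:6][C:7]1=C`, the forecaster thought of a fragmentation in which carbon dioxide leaves and the oxygen O5 moves across. The drawn structures show a six-membered ring with two methylene groups outside it. On the product side stand `C=C1COC1=C`, a four-membered ring, and `O=C=O`. With labels the step is `C=C1C[O:5][C:8](=O)[O:6][C:7]1=C>>C=C1C[O:5][C:7]1=C.O=[C:8]=[O:6]`. C8-O5 breaks, C7-O6 breaks, and C7-O5 forms.

Which of the breaking bonds should give way easily? The forecaster reasoned that C8-O5 would be the easiest to stretch, because the departing fragment is a good leaving unit. It reasoned that the carbonyl group on C8 could take up the electrons as the bond lengthens. This bond was expected to be stretched a long way at the transition state.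

What of C7-O6? The forecaster argued that the lone pair on O6 would be conjugated with the double bond at C7, so that this bond should be harder to break. It expected C7-O6 to be only partly broken at the transition state.

How high should the climb be, and where should its top lie? The forecaster judged that closing the small ring at C7-O5 would be the costly part. It reasoned that O5 would have to reach C7 at an awkward angle, and that a shift of this kind would be thermally unfavourable. It expected a barrier above those of ordinary pericyclic steps. The forecaster concluded that the cost built into the small ring of the product would place the transition state late.

Now the optimised structures. The reacting atoms O5, C8, O6 and C7 form a ring of four atoms at the saddle point, which has a single imaginary frequency of 706i cm-1, and the path runs in one stage.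

How long is C7-O6 there? The path sets out with C7-O6 measuring 1.39 Å at the reactant end of the path. The saddle point has C7-O6 measuring 1.99 Å at the transition state. The forecast of 1.90 Å for C7-O6 came out 0.09 Å too short, which counts as a hit.

The other breaking bond comes next. In the starting minimum the calculation finds C8-O5 measuring 1.34 Å at the reactant end of the path. At the top of the path stands C8-O5 measuring 1.59 Å at the transition state. On this length, the forecast of 2.05 Å for C8-O5 came out 0.46 Å too long.

The new bond completes the geometry. The saddle point shows C7-O5 measuring 1.82 Å, and the path closes with C7-O5 measuring 1.39 Å at the product end of the path.

How high is the saddle point? The convention for energies comes before the value: unless something else is named, an energy here is an electronic energy at ωB97M-V/def2-TZVP on geometries from B3LYP-D3(BJ)/def2-SVP in the gas phase, and a barrier is counted from the minimum at the reactant end of the path. The computed climb is a barrier of 72.6 kcal/mol in electronic energy above the minimum at the reactant end of the path at ωB97M-V/def2-TZVP//B3LYP-D3(BJ)/def2-SVP in the gas phase. The blind forecast of 52.0 kcal/mol for the barrier in electronic energy above the minimum at the reactant end of the path at ωB97M-V/def2-TZVP//B3LYP-D3(BJ)/def2-SVP in the gas phase came out 20.6 kcal/mol too low.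

Where along the way does the saddle point lie? For what comes next, bond orders are Wiberg bond orders in the IAO basis and charges are IAO charges, at B3LYP-D3(BJ)/def2-SVP. Bond by bond, C7-O6 has made 67% of its change in bond order at the transition state, C7-O5 has made 48% of its change in bond order, and C8-O5 has made 43% of its change in bond order. Over all of them, the three forming and breaking bonds have made 53% of their change in bond order on average. As to the position, the blind forecast that the transition state would be late does not hold: the transition state is central.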